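Here is the step, `C[C@@H]1CCN(C(=O)[C@@H]2CCC[N@@H+:7]2[C@@](C)(Oc2ccccc2)[O-:8])[C@@H]1C(=O)N1CCC[C@H]1C(N)=O.[nH:2]1[c:5](cccc1)=[O:1]>>[C@@H]1(C(=O)N2CCC[C@H]2C(N)=O)[C@@H](CCN1C(=O)[C@@H]1CCC[N:7]1[C@]([OH:8])(Oc1ccccc1)C)C.[c:5]1(cccc[n:2]1)[OH:1]`: how high is its barrier, and what do the changing bonds look like at the transition state?

The forecaster thought that separated charges on nearby atoms should be very poorly supported in the gas phase, and that the reactants should lie high in energy. Now read the structures. In the substrate, N7 carries H7 and a positive formal charge, and O8 on the neighbouring carbon carries a negative one. In the pyridone, N2 carries H2, and O1 sits on C5, the ring carbon next to N2. Two bonds form, O8-H2 and H7-O1, and two break, N7-H7 and N2-H2. The change drawn is a proton relay via 2-pyridone which converts a zwitterionic tetrahedral adduct into the neutral one.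

The forecaster reasoned that a bare alkoxide oxygen should pull H2 off N2 readily, even with a phenoxy group on its carbon. It thought that O1 should be a weak base until N2 had lost its proton, so H7 should move only after H2. It pictured the highest point with H2 mostly on O8 and with O1 pulling H7 away from N7. The forecaster expected O8-H2 at the saddle point to be nearly formed but somewhat long and N7-H7 to be moderately stretched. The forecaster reasoned that both proton motions should be short and well aligned in a cyclic array. It concluded that a step driven by the loss of charge should need only a small barrier.

That brings us to the calculation. Both geometries and energies rest on OrbMol v2, which is a neural network potential. Gas-phase electronic energy is meant, measured from the minimum on the reactant side; in that minimum the molecules form a single complex. For this step the calculation yields a barrier that comes to 7.3 kcal/mol. The blind guess of 3.0 kcal/mol for the barrier lies 4.3 kcal/mol under the calculated value. The barrier starts from a single conformer and arrangement of the partners, and a lower one is not ruled out.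

Now the bonds themselves. The bond orders are of Wiberg's kind, computed with GFN2-xTB. At N2 the optimised structures have N2-H2 of length 1.05 Å at the reactant end of the path and N2-H2 at 1.29 Å in the transition state. The saddle point carries a bond order of 0.43 for N2-H2.

Around O1 the computed geometries show H7-O1 measuring 1.53 Å in the transition state and H7-O1 at 1.00 Å at the path's end. The saddle point has a bond order of 0.16 for H7-O1 at the transition state and a bond order of 1.41 for O1-C5.

Take the oxygen O8, which receives H2. Its new bond appears as O8-H2 at 0.99 Å in the path's last minimum and O8-H2 at 1.20 Å at the saddle. The guess of 1.10 Å for O8-H2 is 0.10 Å shorter than the calculated value. The same bond has a bond order of 0.45 for O8-H2. O8-H2 at the saddle point, 1.20 Å, is shorter than H7-O1, 1.53 Å.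

That leaves N7, the nitrogen that gives up H7. Its bond to that proton has a bond order of 0.72 for N7-H7 at the saddle point. In the computed geometries we find N7-H7 measuring 1.05 Å at the path's reactant end and N7-H7 at 1.09 Å in the transition structure. The guess of 1.18 Å for N7-H7 is 0.09 Å longer than the calculated value. The potential was fitted to ωB97M-V in def2-TZVPD. To match DFT on similar steps, the energy of the saddle point was lowered by three tenths of a kcal/mol. Electronic energies hold no zero-point energy, and a hydrogen moves in this step.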